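Which bonds have to be made and broken in `Fc1c(F)c(F)c([N:2]=[N+:5]=[N-:9])c(F)c1F.FC(F)(F)[C:7]#[CH:4]>>Fc1c(F)c(F)c(-[n:2]2[n:5][n:9][cH:4][c:7]2C(F)(F)F)c(F)c1F`, and how high is the barrier of that step?

The step drawn here, read from left to right, is a 1,3-dipolar cycloaddition of an azide to an alkyne.

Two bonds have to be made, N2-C7 and N9-C4, and each one joins an end of the azide to a carbon of the alkyne. The drawing marks no bond as broken outright. Now take the two molecules in turn. The azide is a chain of three nitrogen atoms, N2, N5 and N9. N2 is attached to a benzene ring, and each of the other five ring carbons carries a fluorine atom. N5, the middle atom of the chain, has a formal positive charge. N9, the terminal atom, has a formal negative charge and bears no substituent. The alkyne has its triple bond between C7 and C4. C7 carries a trifluoromethyl group and C4 carries one hydrogen atom. N2-C7 therefore links the nitrogen bearing the fluorinated ring to the carbon bearing the trifluoromethyl group, and N9-C4 links the bare terminal nitrogen to the carbon bearing hydrogen. What is new in the product is a five-membered ring of three nitrogen atoms and two carbon atoms. C7-C4, triple in the alkyne, is now a bond of that ring, and N9 now bears C4.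

Both barriers count from the separated molecules, at B3LYP-D3(BJ)/def2-SVP in the gas phase, with geometries and harmonic frequencies of that level; in this class two molecules meet at the saddle point. At absolute zero the vibrations still hold energy, the zero-point energy; its change up to the saddle point corrects the electronic barrier. The electronic barrier of this step, 9.8 kcal/mol, becomes 10.6 kcal/mol with zero-point energy: the correction amounts to +0.8 kcal/mol. 177 steps of the class are counted: their median correction is +0.7 kcal/mol, and four of five run from +0.5 kcal/mol to +0.9 kcal/mol; this step's correction lies inside that range. With only the electronic barrier of a further step in hand: add 0.7 kcal/mol, keep 0.2 kcal/mol as margin; at least four of five counted steps lay inside. Here: 9.8 kcal/mol plus 0.7 kcal/mol makes 10.5 kcal/mol, against 10.6 kcal/mol computed: 0.1 kcal/mol apart, inside the margin.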